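Study notes on one step, forecast part to begin with. The forecaster saw the structures, the bonds that change, the level of theory, the medium and what was being asked. It saw no number of the calculation: no length, no charge, no energy. Everything it offered had to come from the drawing.

Here is that drawing: `[CH2:2]=[N+:3]=[N-:4].Clc1ccc(C[C:1]#[CH:8])cc1>>Clc1ccc(C[C:1]2=[CH:8][N:4]=[N:3][CH2:2]2)cc1`.

The step drawn here, read from left to right, is a 1,3-dipolar cycloaddition of a diazo compound to an alkyne.

Partner A is `[CH2:2]=[N+:3]=[N-:4]`, which bears C2, N3 and N4, and partner B is `[CH:8]#[C:1]Cc1ccc(Cl)cc1`, which bears C1 and C8. Reading the labels: in partner A, C2 is the methylene carbon, N3 the central nitrogen and N4 the terminal nitrogen. In partner B, C1 is the inner alkyne carbon, which bears the methylene group of the chlorobenzyl side chain, and C8 is the terminal alkyne carbon, which bears a hydrogen. Two bonds form: C2-C1 and N4-C8. The drawn product has a five-membered ring of C1, C8, N4, N3 and C2, with a double bond between C1 and C8 and another between N3 and N4.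

The forecaster judged that partner B would be an unactivated alkyne. It reasoned that the transition state would then be central. The two forming bonds should be well stretched beyond their final lengths and still clearly interacting. The forecaster pictured C2 as the nucleophilic end of the dipole, and it expected the C2-C1 distance to come out a bit shorter than N4-C8. The forecaster thought this orientation would be a little less favourable than the one with C2 on C8. It expected the barrier to sit somewhat above that of the unsubstituted parent reaction. That barrier would count from the complex of the two partners.

Now the calculation. The path has a single stage. The saddle point carries a single imaginary frequency of 482i cm-1. Of the stretching of the two forming bonds in the imaginary mode, C2-C1 makes up 66%; of the stretching of the two forming bonds in the imaginary mode, N4-C8 makes up 34%.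

Take the carbon-carbon bond. The optimised structure has a C2-C1 distance of 2.24 Å at the transition state and a C2-C1 distance of 1.49 Å at the product end of the path. The blind forecast of 2.25 Å for C2-C1 at the transition state turned out 0.01 Å too long, which counts as a hit.

Now the nitrogen-carbon bond. Here the calculation has an N4-C8 distance of 2.33 Å and an N4-C8 distance of 1.43 Å at the product end of the path. The blind forecast of 2.35 Å for N4-C8 at the transition state turned out 0.02 Å too long, which counts as a hit.

How far have the bonds come at this point? Bond orders are Wiberg bond orders in the IAO basis and charges are IAO charges, at B3LYP-D3(BJ)/def2-SVP. The computed structure has C2-C1 with a bond order of 0.31 at the transition state and N4-C8 with a bond order of 0.26. The bonds already present in the partners stand at C2-N3 with a bond order of 1.32, C1-C8 with a bond order of 2.56 and N3-N4 with a bond order of 2.30. C2-C1 stands at 31% of its change in bond order, and N4-C8 stands at 23% of its change in bond order. The two forming bonds have made 27% of their change in bond order on average. The blind forecast that the transition state would be central does not hold: this is an early transition state.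

Where has the charge gone at this stage? Partner A has given up 0.10 e of charge at the transition state, and partner B has taken up 0.10 e of charge at the transition state. On the methylene carbon of partner A, the path has C2 with a charge of -0.41 e at the reactant end of the path and C2 with a charge of -0.30 e at the transition state.

Now the energies. Unless something else is named, an energy here is an electronic energy at ωB97M-V/def2-TZVP on geometries from B3LYP-D3(BJ)/def2-SVP in the gas phase and a barrier is counted from the complex of the two partners. The overall step comes with a -52.6 kcal/mol reaction energy between the minima at the two ends of the path, in electronic energy at ωB97M-V/def2-TZVP//B3LYP-D3(BJ)/def2-SVP in the gas phase.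

What does it cost to bend the two partners into their saddle-point shapes? The electronic distortion energy of partner B at B3LYP-D3(BJ)/def2-SVP in the gas phase, 10.5 kcal/mol, is smaller than that of partner A, 17.1 kcal/mol. Against that cost stands an electronic interaction energy of -14.4 kcal/mol between the two distorted partners at the transition state at B3LYP-D3(BJ)/def2-SVP in the gas phase.

What remains is the climb itself, across several methods on the same geometries. The barrier in electronic energy above the complex of the two partners in the gas phase, always with the saddle point and the minima on both sides as optimised at B3LYP-D3(BJ)/def2-SVP, comes to 18.4 kcal/mol at B3LYP-D3(BJ)/def2-SVP, 17.8 kcal/mol at B3LYP/6-31G(d), 16.9 kcal/mol at B3LYP-D3(BJ)/6-31G(d), 21.0 kcal/mol at M06-2X/6-311+G(d,p) and 20.7 kcal/mol at ωB97M-V/def2-TZVP. The blind forecast of 18.0 kcal/mol for the barrier in electronic energy above the complex of the two partners at ωB97M-V/def2-TZVP//B3LYP-D3(BJ)/def2-SVP in the gas phase turned out 2.7 kcal/mol too low.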